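Look with me at what sits on the reacting atoms in this reaction: `C=CC[N+:2](=[CH2:8])[O-:1].N#C[C:3](C#N)=[CH2:4]>>C=CC[N:2]1[CH2:8][C:3](C#N)(C#N)[CH2:4][O:1]1`. As drawn, from left to right, this step is a 1,3-dipolar cycloaddition of a nitrone to an alkene.

Take the left side. You have the nitrone `C=CC[N+:2](=[CH2:8])[O-:1]`, where N2 carries a positive formal charge, O1 carries a negative one, and an allyl group stands on N2. Its double bond runs from N2 to C8, and C8 carries two hydrogens. And the other molecule? It is the alkene `[CH2:4]=[C:3](C#N)C#N`: C3 bears two cyano groups and no hydrogen, and C4, double-bonded to C3, is a methylene end with two hydrogens. What do you find on the right? One molecule, `C=CC[N:2]1[CH2:8][C:3](C#N)(C#N)[CH2:4][O:1]1`, with a saturated ring of five atoms that runs N2, C8, C3, C4, O1 and back to N2. Neither N2 nor O1 carries a formal charge there. Which bonds are new? C8-C3 forms, joining the carbon of the nitrone to the alkene carbon with the cyano groups. O1-C4 forms, joining the oxygen to the methylene end of the alkene. Which double bonds are gone? C8-N2 drops to a single bond, and C3-C4 drops to a single bond.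

A reaction energy is the difference between the separate, relaxed molecules of the two sides; only the level of the energy changes: the geometries are those of B3LYP-D3(BJ)/def2-SVP; the energies are electronic, in the gas phase. This step's reaction energy reads -19.2 kcal/mol at B3LYP/def2-SVP and -27.3 kcal/mol at B3LYP-D3(BJ)/def2-SVP: a shift of -8.1 kcal/mol. For this class (482 counted steps), the same change of level shifts the reaction energy by -7.4 kcal/mol in the median, by -9.0 kcal/mol to -6.1 kcal/mol in eight of ten; this step, one of those counted, lies inside that span. On a further step of the class, take 7.4 kcal/mol off its reaction energy at B3LYP/def2-SVP to estimate the one at B3LYP-D3(BJ)/def2-SVP, usually to within 1.6 kcal/mol (how far the span above reaches from its median); the margin is on the shift between the two levels alone, not on how accurate either level is. Worked on this step, -19.2 kcal/mol less 7.4 kcal/mol makes -26.6 kcal/mol, where B3LYP-D3(BJ)/def2-SVP gives -27.3 kcal/mol, 0.7 kcal/mol away, inside the margin.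

How often such an estimate holds was counted on some computed cases of the class; for further cases it may hold less often.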